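How high is the barrier of the step `CCC[C:1]#[N+:8][S-:9].C[C:4]#[C:2]C=O>>CCC[c:1]1[n:8][s:9][c:2](C=O)[c:4]1C`, and how far does the number depend on the kind of energy and the level quoted? In `CCC[C:1]#[N+:8][S-:9]` a propyl group sits on C1, and N8 links C1 to the terminal S9; N8 carries the positive formal charge and S9 the negative one. In `C[C:4]#[C:2]C=O` a methyl group sits on C4 and an aldehyde group sits on C2, the two ends of the triple bond. Two bonds form, C1-C4 and S9-C2. The product `CCCc1nsc(C=O)c1C` is drawn with a five-membered ring.

The step drawn here, read from left to right, is a 1,3-dipolar cycloaddition of a nitrile sulfide to an alkyne.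

The forecaster reasoned that the dipole's highest occupied orbital would pair with the alkyne's lowest unoccupied orbital. It reasoned that the dipole's own reactivity and the aldehyde on the triple bond should keep the barrier down. The forecaster judged that joining S9 to C2 would be electronically less favoured than the other orientation. Placing the methyl group next to the propyl-bearing carbon should add a little to the barrier. The forecaster expected two new bonds and a new aromatic ring to outweigh the lost alkyne pi bond and the weak dipole bonding. It thought the aldehyde's conjugation with the new ring would add a little further stabilisation.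

What follows is electronic energy at ωB97M-V/def2-TZVP on geometries from B3LYP-D3(BJ)/def2-SVP in the gas phase wherever nothing else is named, with each barrier counted from the separated molecules. The step has a barrier of 10.7 kcal/mol in electronic energy above the separated molecules at ωB97M-V/def2-TZVP//B3LYP-D3(BJ)/def2-SVP in the gas phase. On the height of this climb, the blind forecast of 12.0 kcal/mol for the barrier in electronic energy above the separated molecules at ωB97M-V/def2-TZVP//B3LYP-D3(BJ)/def2-SVP in the gas phase lies 1.3 kcal/mol over the calculated value and counts as a hit.

Now the kind of energy. The first correction gives a barrier of 11.9 kcal/mol in electronic energy with zero-point energy above the separated molecules at ωB97M-V/def2-TZVP//B3LYP-D3(BJ)/def2-SVP in the gas phase. The enthalpy of activation is the difference in heat content at constant pressure between the saddle point and the starting molecules. The same saddle point has a barrier of 11.3 kcal/mol in enthalpy above the separated molecules at ωB97M-V/def2-TZVP//B3LYP-D3(BJ)/def2-SVP in the gas phase. The next kind gives a barrier of 25.8 kcal/mol in free energy (harmonic, 1 atm) above the separated molecules at ωB97M-V/def2-TZVP//B3LYP-D3(BJ)/def2-SVP in the gas phase. Treating the low modes after Grimme gives a barrier of 25.6 kcal/mol in free energy (low modes after Grimme, 1 atm) above the separated molecules at ωB97M-V/def2-TZVP//B3LYP-D3(BJ)/def2-SVP in the gas phase. The harmonic treatment at the molar standard state gives a barrier of 23.9 kcal/mol in free energy (harmonic, 1 M) above the separated molecules at ωB97M-V/def2-TZVP//B3LYP-D3(BJ)/def2-SVP in the gas phase. The low-mode treatment at that standard state gives a barrier of 23.8 kcal/mol in free energy (low modes after Grimme, 1 M) above the separated molecules at ωB97M-V/def2-TZVP//B3LYP-D3(BJ)/def2-SVP in the gas phase.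

Next comes the level of theory. On the geometries optimised at B3LYP-D3(BJ)/def2-SVP, the saddle point's and those of the minima on both sides, the barrier in electronic energy above the separated molecules in the gas phase comes to 5.2 kcal/mol at B3LYP-D3(BJ)/def2-SVP, 7.7 kcal/mol at B3LYP-D3(BJ)/def2-TZVP, 5.0 kcal/mol at PBE0-D3(BJ)/def2-SVP, 6.9 kcal/mol at PBE0-D3(BJ)/def2-TZVP and 10.7 kcal/mol at ωB97M-V/def2-TZVP. Set against the geometry's own level, in electronic energy in the gas phase, the change from B3LYP-D3(BJ)/def2-SVP to B3LYP-D3(BJ)/def2-TZVP//B3LYP-D3(BJ)/def2-SVP raises the barrier, counted from the separated molecules, by 2.5 kcal/mol. The second comparison reads differently: in electronic energy in the gas phase, the change from B3LYP-D3(BJ)/def2-SVP to PBE0-D3(BJ)/def2-SVP//B3LYP-D3(BJ)/def2-SVP moves the barrier, counted from the separated molecules, by 0.1 kcal/mol, which counts as about the same. Finally, in electronic energy in the gas phase, the change from B3LYP-D3(BJ)/def2-SVP to PBE0-D3(BJ)/def2-TZVP//B3LYP-D3(BJ)/def2-SVP raises the barrier, counted from the separated molecules, by 1.8 kcal/mol.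

Where does the step lead? The path has a -68.7 kcal/mol reaction energy in electronic energy between the minima at the two ends of the path at B3LYP-D3(BJ)/def2-SVP in the gas phase. It has a -75.8 kcal/mol reaction energy in electronic energy between the minima at the two ends of the path at ωB97M-V/def2-TZVP//B3LYP-D3(BJ)/def2-SVP in the gas phase. The step has a -84.7 kcal/mol reaction energy in electronic energy between the separate, relaxed molecules of the two sides at ωB97M-V/def2-TZVP//B3LYP-D3(BJ)/def2-SVP in the gas phase. The blind forecast of -70.0 kcal/mol for the reaction energy in electronic energy between the separate, relaxed molecules of the two sides at ωB97M-V/def2-TZVP//B3LYP-D3(BJ)/def2-SVP in the gas phase lies 14.7 kcal/mol over the calculated value.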